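The bonds to make and break are named by `C=[C:5](/[N:8]=[CH:7]/C)[C:9](C)=O>>C=[C:5]=[N:8][CH:7](C)[C:9](C)=O`: C9-C7 forms and C9-C5 breaks. Its class: steps of two public data sets, computed anew, in which bonds between the same elements form, break and change their order in the same pattern. The reactant is a small open-chain molecule with three things on C5: a terminal methylene joined by a double bond, the acetyl group joined through C9, and the imine nitrogen N8. As drawn, N8 has a single bond to C5, a double bond to C7 and no hydrogen. C7 is the imine carbon, and besides N8 it bears one hydrogen and one methyl group. C9 is the carbonyl carbon of the acetyl group, with its oxygen and its own methyl group. None of the reacting atoms carries a formal charge, and neither side has a ring as drawn. The whole acetyl group changes its carbon partner: it leaves C5 as C9-C5 is lost and arrives on C7 through the new bond C9-C7. The oxygen and the methyl group on C9 stay as they are. Two other bonds change in the same step: C5-N8 rises to a double bond and C7-N8 drops to a single bond. At the saddle point the reacting atoms form a ring of four atoms: C5, N8, C7 and C9. The product is a ketenimine: C5 now bears just its methylene and N8, with a double bond to each, while C7 is a saturated carbon that holds the acetyl group beside its hydrogen, its methyl group and N8. On geometries from B3LYP-D3(BJ)/def2-SVP throughout: electronic energies in the gas phase, with barriers from the minimum at the reactant end of the path. From M06-2X/def2-TZVP to ωB97M-V/def2-TZVP this step's barrier goes from 81.0 kcal/mol to 83.2 kcal/mol: by +2.2 kcal/mol. In its class, 135 steps computed alike, the same change comes to +0.7 kcal/mol in the median and to between -1.7 kcal/mol and +2.5 kcal/mol in eight of ten: this step lies inside that span. A next step of this class computed alike: its barrier at M06-2X/def2-TZVP plus the class's median, give or take 2.4 kcal/mol, is what to expect at ωB97M-V/def2-TZVP: it held in eight of ten or more of these steps. For this step the sum is 81.7 kcal/mol and the barrier at ωB97M-V/def2-TZVP 83.2 kcal/mol: 1.5 kcal/mol apart, within the allowance; without the median added the miss is 2.2 kcal/mol; this step is one of the 135 steps counted.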